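Exam question: for the ring closure drawn below, which bonds change, where on the path does the transition state lie, how high is the barrier and where does the step end?

As drawn, the step is `CC(=O)c1ccc(/[CH:5]=[CH:9]/[C:7](C)=[N+:2]=[N-:3])cc1>>CC(=O)c1ccc([C@H:5]2[CH:9]=[C:7](C)[N:2]=[N:3]2)cc1`. C5 carries one hydrogen and a benzene ring, and that ring bears an acetyl group para to C5. C9 carries one hydrogen, C7 carries a methyl group and N2, and N3 stands at the end of the chain with a formal negative charge beside the formal positive charge on N2. Read along the chain, the reacting atoms run C5, C9, C7, N2, N3, and the two ends of that chain must meet.

As drawn, from left to right, this step is a 1,5-electrocyclisation of a vinyldiazo compound to a 3H-pyrazole.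

The drawn product has a five-membered ring of C5, C9, C7, N2 and N3. C5-N3 forms and closes that ring. C5-C9 and C7-N2 each drop to a single bond, and C9-C7 rises to a double bond. N2-N3 is drawn double on both sides, and the drawing leaves its computed order an open question.

The bond orders are of Wiberg's kind, in the IAO basis and the charges are IAO charges, at B3LYP-D3(BJ)/def2-SVP. How close have C5 and N3 come at the saddle point, and how far has each bond changed there? The optimised structure has C5-N3 measuring 2.27 Å at the transition state, and the closed ring has C5-N3 measuring 1.49 Å at the product end of the path. The saddle point carries a C5-N3 bond order of 0.38 at the transition state, a C5-C9 bond order of 1.33 and a C9-C7 bond order of 1.50. The nitrogen pair shows an N2-N3 bond order of 2.14. C5-N3 stands at 34% of its change in bond order. Where does that place the saddle point? The transition state is early, and the path has a single stage.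

Does either ring-closing atom take up charge on the way there? The calculation assigns a charge of -0.17 e on C5 at the reactant end of the path and a charge of -0.18 e on C5 at the transition state. The other end of the new bond has a charge of -0.12 e on N3 at the reactant end of the path and a charge of -0.09 e on N3 at the transition state.

Now the energy. Unless something else is named, an energy here is an electronic energy at ωB97M-V/def2-TZVP on geometries from B3LYP-D3(BJ)/def2-SVP in the gas phase and a barrier is counted from the minimum at the reactant end of the path. How high is the climb? The ring closure needs a 22.6 kcal/mol barrier at ωB97M-V/def2-TZVP//B3LYP-D3(BJ)/def2-SVP in the gas phase, in electronic energy, above the minimum at the reactant end of the path. What does a polar continuum do to that climb? The barrier, counted from the minimum at the reactant end of the path, moves by 0.4 kcal/mol on the way from the gas phase into the SMD (solvation model based on density) continuum model of acetonitrile, at B3LYP-D3(BJ)/def2-SVP, in electronic energy: the two values count as about the same.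

Where does the step end? The closed ring stands at a reaction energy of -12.4 kcal/mol at ωB97M-V/def2-TZVP//B3LYP-D3(BJ)/def2-SVP in the gas phase, in electronic energy, between the minima at the two ends of the path.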